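`[BH3-:7][NH3+:1].COC(C/[CH:2]=[N:4]/C)OC`

Two bonds have to be made and two broken: H1-N4 and H7-C2 form, while H1-N1 and B7-H7 break. The step as drawn is `[BH3-:7][NH3+:1].COC(C/[CH:2]=[N:4]/C)OC>>[BH2:7][NH2:1].COC(C[CH2:2][NH:4]C)OC`. The step drawn here, read from left to right, is a transfer of two hydrogens from an amine borane to an imine.

On the left, B7 and N1 are directly bonded and carry formal charges, minus on B7 and plus on N1. Each holds three hydrogens, and one of each set moves: H7 on B7, H1 on N1. The other molecule has a double bond between C2 and N4. N4 carries a methyl group. C2 carries one hydrogen and a methylene group, and that methylene group leads to a carbon with two methoxy groups. No bond of the methoxy groups stands among those that form or break.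

So H1 leaves N1 for N4, and H7 leaves B7 for C2. On the right, N4 holds the former H1, its methyl group and C2, while C2 holds the former H7 as well as its own hydrogen and the methylene group. C2-N4 drops to a single bond. B7 and N1 are left with two hydrogens each and with no formal charges.

Two conventions serve for all that comes next. Energies are given in electronic energy at B3LYP-D3(BJ)/def2-SVP in the gas phase, unless something else is named, and a barrier is counted from the complex of the two partners. By bond order is meant the Wiberg bond order in the IAO basis, by charge the IAO charge.

Start with H1 and H7, the two hydrogens that move. At 6% of the stretch of the path in which the bonds change the electronic energy at B3LYP-D3(BJ)/def2-SVP in the gas phase is 10.9 kcal/mol above the complex of the two partners, with H1-N4 at 1.68 Å (bond order 0.14), H7-C2 at 1.99 Å (0.06), H1-N1 at 1.05 Å (0.76), B7-H7 at 1.23 Å (0.90).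

Where on the path does the transition state lie? The transition state lies at 42% of the stretch of the path in which the bonds change.

How high does it stand? The calculation finds a barrier of 19.3 kcal/mol in electronic energy above the complex of the two partners at B3LYP-D3(BJ)/def2-SVP in the gas phase. Beside it stands a barrier of 23.7 kcal/mol in electronic energy above the complex of the two partners at ωB97M-V/def2-TZVP//B3LYP-D3(BJ)/def2-SVP in the gas phase. The path has a single stage.

How far have the four bonds come at the transition state? The four forming and breaking bonds have made 38% of their change in bond order at the transition state, on average: by that measure (under 40% early, over 60% late) it is early; where it lies on the way, in per cent of the stretch, is another measure. Does one of the four stand apart there? At the transition state, H1-N4, H7-C2, H1-N1 and B7-H7 are about equally far along.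

Do the two new bonds, H1-N4 and H7-C2, change one after the other, or over the same stretch? Along the path H1-N4 and H7-C2 change together.

Where does each of these two pass the midpoint of its change? H1-N4 reaches half of its change at 46% of the stretch of the path in which the bonds change, and H7-C2 reaches half of its change at 50% of that stretch.

And the two bonds that break, H1-N1 and B7-H7? H1-N1 reaches half of its change at 46% of that stretch, and B7-H7 reaches half of its change at 48% of that stretch.

Now look again at N4, C2, H1 and H7. At 99% of the stretch of the path in which the bonds change the electronic energy at B3LYP-D3(BJ)/def2-SVP in the gas phase is 11.5 kcal/mol below the complex of the two partners, with H1-N4 at 1.02 Å (bond order 0.87), H7-C2 at 1.12 Å (0.86), H1-N1 at 2.00 Å (0.04), B7-H7 at 1.92 Å (0.07). At 99% of that stretch the path is not yet at its end: the energy there lies 9.7 kcal/mol above the minimum at the product end of the path. The step has a reaction energy in electronic energy between the minima at the two ends of the path at B3LYP-D3(BJ)/def2-SVP in the gas phase that comes to -21.2 kcal/mol.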